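You asked how the two aromatic halves of this molecule swing past each other, and the answer starts with the atoms flanking the bond between them. Here is the drawing, with its named atoms: `CCC[C@H](C)n1c(CC)[n:8][c:4]2c1nc[cH:2][c:9]2-[c:10]1[c:1]([CH3:3])cc(OC)n[cH:5]1`. Around C9-C10, C1 bears a methyl group, C5 bears a hydrogen, C4 belongs to a fused ring and C2 bears a hydrogen. No bond forms or breaks: this is the passage of two joined aromatic rings through one plane.

C9 belongs to a pyridine ring fused to an imidazole ring. That imidazole ring carries an ethyl group on the carbon beside N8 and a branched pentyl chain on its other nitrogen, while N8 itself is bonded to C4. C10 belongs to a separate pyridine ring, whose nitrogen is bonded to C5 and which bears a methoxy group on the carbon at the other side of that nitrogen. H3 is one of the hydrogens of the methyl group. The neural network potential OrbMol v2 provided both geometries and energies.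

The drawing leaves several things open. What angle do the rings hold at each stage? Which atoms face each other when the rings line up, and how far apart do they stand? Does the C9-C10 bond change as the rings turn, and does the ring angle at C10 give way? What does the passage cost, and where does it finish?

Take the shape first. The twist of one ring against the other goes from about 50° in the form it leaves to 0° at the transition state and to about 50° in the form it reaches. At the transition state the dihedral angle C4-C9-C10-C1 comes to 180°. In the flat form C4 lines up with C5, and C2 with C1. On the edge where C4 faces C5, the closest contact at the saddle point is N8···H5 at 2.05 Å. On the edge where C2 faces C1, the closest contact at the saddle point is H2···H3 at 1.98 Å.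

Now look along the connecting bond. C9-C10 moves from 1.48 Å in the form it leaves to 1.49 Å at the saddle point and to 1.48 Å in the form it reaches. The potential approximates ωB97M-V with def2-TZVPD. At the transition state the angle C9-C10-C5 comes to 118°; it is 119° in the form it leaves and 119° in the form it reaches.

That completes the geometry, and the energies come next. Gas-phase electronic energy is meant, measured from the starting form, save where noted. The passage carries a barrier of 5.5 kcal/mol in electronic energy and a free energy barrier of 7.3 kcal/mol at 298 K (Grimme's treatment of low modes). The barrier rests on a single initial conformer. The end lies at 0.0 kcal/mol in electronic energy against the start, which counts as level. The free energy of the step at 298 K comes to 0.1 kcal/mol. Only this passage was computed, not the one that brings C4 past C1.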